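Start with what the drawing itself shows. The reactant `C[C@@:1]1(c2ccoc2)[CH2:5][C:3](=O)[O:8]1` is a lactone with a four-membered ring. C1 carries a methyl group and a furyl ring, and it is bonded to the ring oxygen O8 and to the methylene carbon C5. C3 is the carbonyl carbon of the ester group, bonded to both C5 and O8. The products as drawn are the ketone `C[C:1](=[O:8])c1ccoc1` and ketene `[CH2:5]=[C:3]=O`. What must happen to the ring for those two molecules to appear? C5-C1 breaks and O8-C3 breaks, while C1-O8 rises to a double bond and C5-C3 rises to a double bond.

What could anyone claim before seeing an energy? The forecaster reasoned that the methyl group and the furyl ring would stabilise cationic character at C1. It reasoned that ketene would be a poor leaving fragment, and that the stabilisation of the new carbonyl at C1 would arrive late along the path. It expected those two points to keep the barrier up despite the substituents. The forecaster reasoned that a carbon-carbon single bond and a carbon-oxygen single bond would be spent on two pi bonds, a weak one in ketene and one in the ketone. It thought ketene an intrinsically high-energy molecule, and it expected the fragmentation to be clearly uphill even with the gain of a conjugated ketone carbonyl.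

A sceptic asks next what any quoted barrier refers to. Here, barriers are counted from the reactant at its lowest located minimum; unless something else is named they are given in electronic energy, in the gas phase, at ωB97M-V/def2-TZVP//B3LYP-D3(BJ)/def2-SVP.

How high, then, is the saddle point? The calculation places the step at a barrier of 52.5 kcal/mol in electronic energy above the reactant at its lowest located minimum at ωB97M-V/def2-TZVP//B3LYP-D3(BJ)/def2-SVP in the gas phase. The blind forecast of 52.0 kcal/mol for the barrier in electronic energy above the reactant at its lowest located minimum at ωB97M-V/def2-TZVP//B3LYP-D3(BJ)/def2-SVP in the gas phase was 0.5 kcal/mol too low, which counts as a hit.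

What separates the two sides once the fragments have relaxed? The fragmentation carries a 26.1 kcal/mol reaction energy in electronic energy between the separate, relaxed molecules of the two sides at ωB97M-V/def2-TZVP//B3LYP-D3(BJ)/def2-SVP in the gas phase. The blind forecast of 26.0 kcal/mol for the reaction energy in electronic energy between the separate, relaxed molecules of the two sides at ωB97M-V/def2-TZVP//B3LYP-D3(BJ)/def2-SVP in the gas phase was 0.1 kcal/mol too low, which counts as a hit.

Does the barrier stay the same number when the vibrations enter? With zero-point energy the step shows a barrier of 49.8 kcal/mol in electronic energy with zero-point energy above the reactant at its lowest located minimum at ωB97M-V/def2-TZVP//B3LYP-D3(BJ)/def2-SVP in the gas phase. In enthalpy it has a barrier of 50.1 kcal/mol in enthalpy above the reactant at its lowest located minimum at ωB97M-V/def2-TZVP//B3LYP-D3(BJ)/def2-SVP in the gas phase.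

The free energy of activation is the free energy of the saddle point minus the free energy of the reactant at the chosen temperature and standard state. For the harmonic treatment the step has a barrier of 49.7 kcal/mol in free energy (harmonic, 1 atm) above the reactant at its lowest located minimum at ωB97M-V/def2-TZVP//B3LYP-D3(BJ)/def2-SVP in the gas phase.

What does the handling of the low modes do to that figure? The treatment after Grimme brings a barrier of 49.4 kcal/mol in free energy (low modes after Grimme, 1 atm) above the reactant at its lowest located minimum at ωB97M-V/def2-TZVP//B3LYP-D3(BJ)/def2-SVP in the gas phase.

One choice remains open, the standard state. The harmonic treatment there comes to a barrier of 49.7 kcal/mol in free energy (harmonic, 1 M) above the reactant at its lowest located minimum at ωB97M-V/def2-TZVP//B3LYP-D3(BJ)/def2-SVP in the gas phase. With the low modes after Grimme the step stands at a barrier of 49.4 kcal/mol in free energy (low modes after Grimme, 1 M) above the reactant at its lowest located minimum at ωB97M-V/def2-TZVP//B3LYP-D3(BJ)/def2-SVP in the gas phase.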